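`C[C:2]([CH3:9])=[C:3](C)[CH-:1][N+:7]#[C:5]C1CC1`

Two methyl groups sit on C2, one of them C9 with its hydrogen H9, and C3 carries a further methyl group; the cyclopropyl ring sits on C5. The step as drawn is `C[C:2]([CH3:9])=[C:3](C)[CH-:1][N+:7]#[C:5]C1CC1>>C[C:2](=[CH2:9])/[C:3](C)=[CH:1]\[N:7]=[CH:5]\C1CC1`. The step drawn here, read from left to right, is a [1,6] shift of hydrogen from a methyl group, cis to the dipole on the far carbon of the vinyl group, to the nitrile carbon of a C-vinyl nitrile ylide, giving a 2-azatriene. The reactant carries a formal negative charge on C1, which bears one hydrogen and is bonded to C3, and a formal positive charge on N7, which is triply bonded to C5. C2 and C3 are joined by the drawn double bond. H9 passes from C9 to C5: the H9-C5 bond forms and the H9-C9 bond breaks. C9-C2 rises to a double bond, C2-C3 drops to a single bond, and C3-C1 rises to a double bond. In the product `[CH2:9]=[C:2](C)/[C:3](C)=[CH:1]\[N:7]=[CH:5]\C1CC1`, C9 is a methylene end, C5 bears the former H9 and the cyclopropyl ring and is doubly bonded to N7, and the formal charges are gone. Gas phase, electronic energies, barriers from the reactant at its lowest located minimum; the geometries come from B3LYP-D3(BJ)/def2-SVP. From M06-2X/def2-TZVP to ωB97M-V/def2-TZVP this step's barrier goes from 15.4 kcal/mol to 14.2 kcal/mol: by -1.2 kcal/mol. For that change the class's median is -1.0 kcal/mol over 166 steps computed alike; eight of ten lie between -1.5 kcal/mol and -0.7 kcal/mol; this step lies inside that span. For a next step computed alike expect the barrier at ωB97M-V/def2-TZVP within 0.5 kcal/mol of its barrier at M06-2X/def2-TZVP plus the class's median: it held in eight of ten or more of these steps. If nothing is added, this step's barrier at M06-2X/def2-TZVP is 1.2 kcal/mol off the one at ωB97M-V/def2-TZVP; the median puts the sum at 14.4 kcal/mol, a distance of 0.2 kcal/mol: within the allowance. The 166 steps counted do not include this step.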